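`C[C@:6]1(c2ccncc2)[CH2:2][O:5][C:1]1=O>>C[C:6](c1ccncc1)=[C:1]=O.[CH2:2]=[O:5]`

`C[C@@:6]1(C(F)(F)F)[CH2:2][O:5][C:1]1=O>>C[C:6](C(F)(F)F)=[C:1]=O.[CH2:2]=[O:5]`

The two reactions shown share their class: either one, taken from left to right as drawn, is a [2+2] cycloreversion of a beta-lactone to a ketene and a carbonyl compound.

The 4-pyridyl member and the trifluoromethyl member share the atoms whose bonds change. Each left-hand side is one molecule with a four-membered ring of three carbons and one oxygen. Around that ring, C1 is bonded to O5, O5 to C2, C2 to C6 and C6 to C1; C1 carries a carbonyl oxygen outside the ring, and C2 is a methylene carbon. Each right-hand side is two separate molecules: a ketene that holds C6 and C1, and formaldehyde, made of C2 and O5. In both members, C6-C2 breaks and O5-C1 breaks, so the ring is gone on the right-hand side. C6-C1 rises to a double bond, and C2-O5 rises to a double bond. The members differ in one group. In the 4-pyridyl member it is a pyridine ring, bonded through the ring carbon opposite its nitrogen; in the trifluoromethyl member it is a carbon bearing three fluorines, bonded through that carbon. On the left-hand side this group stands on C6, a ring atom next to C1 and C2. On the right-hand side it stands on C6, the end carbon of the ketene, next to C1.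

The four reaction energies are electronic energies, computed at B3LYP-D3(BJ)/def2-SVP; the structures of reactants and products were optimised once, in the gas phase, and both media use them; lower means further towards the negative; at 1.0 kcal/mol or less apart, two reaction energies are too close to call; one definition serves both members: right-hand side less left-hand side, taken between the separate, relaxed molecules of the two sides. The reaction energies in the gas phase are 33.9 kcal/mol (the 4-pyridyl member) and 37.5 kcal/mol (the trifluoromethyl member): a difference of 3.6 kcal/mol, and the 4-pyridyl member lies lower. The 4-pyridyl member's reaction energy in a conductor-like polarizable continuum model of toluene amounts to 33.9 kcal/mol, the trifluoromethyl member's to 37.8 kcal/mol; the difference comes to 3.9 kcal/mol, and the lower value belongs to the 4-pyridyl member. The difference, the trifluoromethyl member's reaction energy less the 4-pyridyl member's, is what a formal exchange would cost or give: the trifluoromethyl member's reaction forwards together with the 4-pyridyl member's backwards. The 4-pyridyl member's reaction energy shifts by 0.0 kcal/mol between the gas phase and the conductor-like model of toluene; the trifluoromethyl member's shifts by +0.3 kcal/mol: the difference goes from +3.6 kcal/mol to +3.9 kcal/mol, a change of 0.3 kcal/mol. Within the class (170 counted pairs from 138 reactions), a reaction energy shifts by 0.2 kcal/mol in the median, a difference by 0.2 kcal/mol (sizes only); eight in ten differences change by 0.5 kcal/mol at most; of 136 pairs with a lower member in the gas phase, that member is still the lower in the conductor-like model of toluene in 135, the other one in none, and the call is too close in 1; this pair was itself counted. In the case of one more pair from this class, take the difference as it stands in the gas phase and use that value in the conductor-like model of toluene: eight pairs out of ten stay within 0.5 kcal/mol; in 135 of the 136 ranked pairs the lower member stays the same; for a single reaction energy the median shift, 0.2 kcal/mol, is not above the 0.2 kcal/mol by which a difference changes; agreement between the two settings is counted; the accuracy of the continuum model is a separate matter. The rule, applied to this pair, misses by 0.3 kcal/mol, within the 0.5 kcal/mol allowed; the ranking is the same both times: the 4-pyridyl member lies lower in the gas phase and in the conductor-like model of toluene.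

How often such an estimate holds was counted on some computed cases of the class; for further cases it may hold less often.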